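Ring of atoms in this step, `CNC(=O)/[CH:2]=[CH:7]/[CH2:3][O:9][C:5]#[N:1]>>CNC(=O)[C@@H:2]([CH:7]=[CH2:3])[N:1]=[C:5]=[O:9]`: six of them at the saddle point, N1, C5, O9, C3, C7 and C2, in that order round the ring. At that saddle point the amide carbonyl group is s-cis to the reacting C2-C7 double bond.

Left side, `CNC(=O)/[CH:2]=[CH:7]/[CH2:3][O:9][C:5]#[N:1]`: an open chain. At one end stands the methylamide group, its carbonyl carbon bonded to C2. C2 is doubly bonded to C7, and C7 is singly bonded to the methylene carbon C3. C3 carries O9, O9 is singly bonded to C5, and C5 is triply bonded to the terminal nitrogen N1. C2 and C7 carry one hydrogen each, C3 carries two. So a cyano group is attached to oxygen, and that oxygen is attached to the methylene end of the chain.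

Right side, `[CH2:3]=[CH:7][C@@H:2]([N:1]=[C:5]=[O:9])C(=O)NC`: again an open chain. C2 now carries four different groups: a hydrogen, the methylamide group, a vinyl group made of C7 and C3, and an isocyanate group made of N1, C5 and O9. The drawn product has a defined stereocentre at C2. The cyanate unit is joined to the chain through O9 at C3 on the left and through N1 at C2 on the right.

Now the bookkeeping. One bond forms: N1-C2. One bond breaks: O9-C3. The other four change order. C3-C7 rises to a double bond and C7-C2 drops to a single bond, so the alkene has shifted one position along the chain. C5-O9 rises to a double bond and N1-C5 drops from a triple to a double bond, so C5 ends up doubly bonded to both of its neighbours. All six of these bonds lie on the perimeter of the six-atom ring at the saddle point. None of the bonds in the methylamide group changes.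

No structure was relaxed in a solvent: each number there rests on single points at the gas-phase geometries and is set against the gas phase; energies are electronic, at B3LYP-D3(BJ)/def2-SVP, the barrier counted from the minimum at the reactant end of the path; 0.5 kcal/mol or less counts as about the same. The calculation finds a barrier of 11.8 kcal/mol in the gas phase. Acetonitrile raises the barrier by 3.2 kcal/mol in the conductor-like model and raises it by 2.6 kcal/mol in SMD. Toluene raises the barrier by 1.6 kcal/mol in the conductor-like model and raises it by 0.8 kcal/mol in SMD. In the conductor-like model the barrier comes out 1.6 kcal/mol higher in acetonitrile than in toluene. By charge is meant the IAO charge. The labelled atoms are C2, C7 and C3 of the carbon chain and N1, C5 and O9 of the cyanate unit, and at them N1-C2 forms, O9-C3 breaks, C5-O9 and C3-C7 rise to double bonds, N1-C5 drops from a triple to a double bond and C7-C2 drops to a single bond. Signs aside, the labelled atoms bear 0.26 e more charge at the transition state than at the reactant end of the path. In every 100 of the 2,962 steps computed alike whose labelled atoms bear over 0.10 e more charge, signs aside, at the transition state, acetonitrile in the conductor-like model lowers the barrier in 71, raises it in 9 and leaves it about the same in 20: this step belongs to the 9 with the higher barrier; in SMD acetonitrile raises this step's barrier.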